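In `C[C:10](=[O:3])[C:4](c1ccco1)=[C:2]=[O:6]` the ketene carbon C2 carries the oxygen O6 and is double-bonded to C4. C4 bears a furan ring and the acetyl carbon C10, whose oxygen is O3, and a methyl group sits on C10. In `C[C:7](C(F)(F)F)=[O:8]` the carbonyl carbon C7 carries a methyl group and a trifluoromethyl group beside its oxygen O8. The step as drawn is `C[C:10](=[O:3])[C:4](c1ccco1)=[C:2]=[O:6].C[C:7](C(F)(F)F)=[O:8]>>C[C:10]1=[C:4](c2ccco2)[C:2](=[O:6])[O:8][C@:7](C)(C(F)(F)F)[O:3]1`. The step drawn here, read from left to right, is a [4+2] cycloaddition of an alpha-oxoketene with a carbonyl compound to a 1,3-dioxin-4-one. The product `C[C:10]1=[C:4](c2ccco2)[C:2](=[O:6])[O:8][C@:7](C)(C(F)(F)F)[O:3]1` holds a six-membered ring with two ring oxygens and a ring carbonyl group. Two bonds form, O3-C7 and C2-O8. In the same step O3-C10 drops to a single bond, C4-C2 drops to a single bond, C7-O8 drops to a single bond and C10-C4 rises to a double bond. In the product C7 bears the methyl group, the trifluoromethyl group, O3 and O8.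

The forecaster reasoned that C2 should be strongly electrophilic beside the acetyl group. The trifluoromethyl group would make C7 a strong electrophile too, but O3 should be a weaker partner. The forecaster expected the lone pair of O8 to reach C2 first. It reasoned that O3 would then swing in and close onto C7 in a distinct later phase. That should give two stages through one transition state, with C2-O8 changing before O3-C7. The forecaster judged that the progress at C2-O8 would make the transition state central. A reactive ketene and a strongly accepting ketone should also keep the barrier from the complex low.

Unless something else is named, an energy here is an electronic energy at B3LYP-D3(BJ)/def2-SVP in the gas phase, and a barrier is counted from the complex of the two partners. Charges are IAO charges and bond orders are Wiberg bond orders in the IAO basis. The two contacts to follow are O3-C7 and C2-O8: at 1% of the stretch of the path in which the bonds change the electronic energy at B3LYP-D3(BJ)/def2-SVP in the gas phase is 7.0 kcal/mol above the complex of the two partners, with O3-C7 at 2.37 Å (bond order 0.07), C2-O8 at 2.45 Å (0.05). Where does the transition state lie along the stretch? The transition state comes at 36% of the stretch of the path in which the bonds change. The blind forecast that the transition state would be central does not hold: judged by how far the bond changes have come, the transition state is early. Do O3-C7 and C2-O8 change one after the other, or in one motion? The forecast that C2-O8 would change before O3-C7 along the path does not hold: along the path O3-C7 and C2-O8 change together. O3-C7 reaches half of its change at 55% of the stretch of the path in which the bonds change, and C2-O8 reaches half of its change at 56% of that stretch. At the transition state, O3-C7 and C2-O8 are about equally far along. Regarding the shape of the profile, the blind forecast that the path would run in two stages does not hold: the path runs in one stage. How high is the transition state? The climb to it is a barrier of 9.3 kcal/mol in electronic energy above the complex of the two partners at B3LYP-D3(BJ)/def2-SVP in the gas phase, with a barrier of 12.5 kcal/mol in electronic energy above the complex of the two partners at ωB97M-V/def2-TZVP//B3LYP-D3(BJ)/def2-SVP in the gas phase beside it. As for the height, the blind forecast of 12.0 kcal/mol for the barrier in electronic energy above the complex of the two partners at B3LYP-D3(BJ)/def2-SVP in the gas phase came out 2.7 kcal/mol too high. Back to O3-C7 and C2-O8: at 99% of the stretch of the path in which the bonds change the electronic energy at B3LYP-D3(BJ)/def2-SVP in the gas phase is 17.7 kcal/mol below the complex of the two partners, with O3-C7 at 1.44 Å (bond order 0.89), C2-O8 at 1.41 Å (0.92). The point at 99% of that stretch is not the path's end: its energy stands 6.9 kcal/mol above the minimum at the product end of the path. The step has a -24.6 kcal/mol reaction energy in electronic energy between the minima at the two ends of the path at B3LYP-D3(BJ)/def2-SVP in the gas phase.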